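What does the transition state look like where three molecules meet at one carbonyl carbon, and how high does it stand?

The reaction as drawn is `c1ccc2c(-c3ccnc(N[C@H]4CC[C@H]([OH:8])CC4)n3)n[nH]c2c1.CC(C)[C:6](=O)[n+:4]1ccc(N2CCCC2)cc1.CC(C)C(=O)[O-:3]>>CC(C)[C:6](=O)[O:8][C@H]1CC[C@H](Nc2nccc(-c3n[nH]c4ccccc34)n2)CC1.CC(C)C(=O)[OH:3].c1c[n:4]ccc1N1CCCC1`. The drawing shows an acyl transfer from an acyl pyridinium ion to an alcohol, with a carboxylate taking the proton.

The substrate carries its hydroxyl group, O8 with H8, on a six-membered carbon ring, and the ring carbon opposite bears the amino nitrogen that links to the heteroaryl part of the molecule. The isobutyryl pyrrolidinopyridinium holds C6, which bears a carbonyl oxygen and an isopropyl group and is bonded to the ring nitrogen N4, the atom with the formal positive charge. A pyrrolidine ring stands on the pyridinium ring, opposite N4. The isobutyrate carries the formal negative charge, and O3 is one of its two oxygens.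

Comparing the two sides of the arrow, O8-C6 forms and H8-O3 forms, while C6-N4 breaks and O8-H8 breaks. In the products, O8 is the ester oxygen on C6, the former H8 sits on O3 in isobutyric acid, and N4 belongs to a neutral pyridine ring.

The drawing leaves two questions open. What are the distances from C6 to O8 and to N4 at the transition state? What are the distances from H8 to O8 and to O3?

On the oxygen side of C6 the computation shows O8-C6 of length 1.96 Å in the transition structure, set against an O8-C6 distance of 1.36 Å at the end of the path. On the nitrogen side stand a C6-N4 distance of 1.44 Å at the reactant end of the path and a C6-N4 distance of 1.53 Å in the transition structure. At H8, the bond to O8 shows an O8-H8 separation of 0.99 Å at the path's start and an O8-H8 distance of 1.20 Å in the transition state. The bond to O3 shows H8-O3 measuring 1.21 Å at the saddle and an H8-O3 distance of 0.98 Å at the product end.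

How is the bonding shared out at this same saddle point? For that question, Wiberg bond orders stem from GFN2-xTB. At C6 the computation yields O8-C6 with a bond order of 0.33 in the transition state and C6-N4 with a bond order of 0.82. At H8 stand O8-H8 with a bond order of 0.41 and H8-O3 with a bond order of 0.42.

How high, then, is this arrangement? Both geometries and energies come from a neural network potential named OrbMol v2. The potential imitates ωB97M-V with def2-TZVPD. Electronic energies were corrected by a small network trained on like steps at the potential's target DFT level. As to the energy, counting starts at the minimum on the reactant side, in gas-phase electronic energy; in that minimum the molecules lie together as a single complex. The computed step has a 14.1 kcal/mol barrier. For the step as a whole the calculation gives a -14.8 kcal/mol reaction energy from the first minimum to the last, the products lying together as one complex. A single conformer and arrangement of the partners was followed, and a lower one is not ruled out. Zero-point energy is missing from the electronic energies, and a hydrogen moves in this step. The path ends with the pyridine off the carbon, and a shallow adduct in between cannot be ruled out at the reference level.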